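`Cc1cc[c:6]([C:9](=[O:4])[N-:8][Br:3])cc1`

Let us start at the left of the board. The carbonyl carbon C9 carries O4, the ring carbon C6 and the nitrogen N8, and N8 holds the negative charge and the bromine Br3. A methyl group sits on the ring opposite C6. The step reads `Cc1cc[c:6]([C:9](=[O:4])[N-:8][Br:3])cc1>>Cc1cc[c:6]([N:8]=[C:9]=[O:4])cc1.[Br-:3]`. Across the arrow, C6-N8 forms, while C6-C9 and N8-Br3 break. C9-N8 rises to a double bond. Br3 ends up as a free bromide ion. The step drawn here, read from left to right, is a Hofmann rearrangement of an N-haloamide anion to an isocyanate and a halide ion.

What should we look for in these structures? The forecaster reasoned that the negative charge on N8 should push toward the bromine and make N8-Br3 easy to heterolyse. Bromide should be a good leaving group and well stabilised in a polar continuum. The forecaster pictured the aryl ring sliding across from C9 to N8 in one concerted motion. The ring's pi system should donate into a developing electron deficiency at nitrogen, and the para methyl group should add a little donation toward C6. The forecaster concluded that all of this should ease the climb. For the overall energy, the forecaster argued that a weak, polarised nitrogen-bromine bond should give way to an isocyanate with two strong multiple bonds. It reasoned that a neutral isocyanate and a well-solvated halide should lie downhill of the anion.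

We need numbers now. The level is ωB97M-V/def2-TZVP//B3LYP-D3(BJ)/ma-def2-SVP (with p functions on hydrogen) in a conductor-like polarizable continuum model of water and the energies are given in electronic energy, unless something else is named; a barrier is counted from the reactant at its lowest located minimum; the geometries were optimised in that medium too. Let us take the height of the saddle point, where the calculation gives a barrier in electronic energy above the reactant at its lowest located minimum at ωB97M-V/def2-TZVP//B3LYP-D3(BJ)/ma-def2-SVP (with p functions on hydrogen) in a conductor-like polarizable continuum model of water that comes to 18.5 kcal/mol. The blind forecast of 17.0 kcal/mol for the barrier in electronic energy above the reactant at its lowest located minimum at ωB97M-V/def2-TZVP//B3LYP-D3(BJ)/ma-def2-SVP (with p functions on hydrogen) in a conductor-like polarizable continuum model of water came out 1.5 kcal/mol too low, which counts as a hit.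

Now we ask where the count begins. The reactant end of the path offers a starting point of its own. That end of the path comes with a barrier in electronic energy above the minimum at the reactant end of the path at ωB97M-V/def2-TZVP//B3LYP-D3(BJ)/ma-def2-SVP (with p functions on hydrogen) in a conductor-like polarizable continuum model of water that comes to 18.5 kcal/mol.

Next we hold the structures still and change the method. On the geometries optimised at B3LYP-D3(BJ)/ma-def2-SVP (with p functions on hydrogen), the saddle point's and those of the minima on both sides, the barrier in electronic energy above the reactant at its lowest located minimum in a conductor-like polarizable continuum model of water comes to 13.9 kcal/mol at B3LYP-D3(BJ)/ma-def2-SVP (with p functions on hydrogen), 18.5 kcal/mol at M06-2X/def2-TZVP, 17.4 kcal/mol at ωB97X-D/def2-TZVP and 18.5 kcal/mol at ωB97M-V/def2-TZVP.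

The medium comes last. Going from the gas phase to a conductor-like polarizable continuum model of water at B3LYP-D3(BJ)/ma-def2-SVP (with p functions on hydrogen), both on the geometries optimised in a conductor-like polarizable continuum model of water, in electronic energy, lowers the barrier, counted from the reactant at its lowest located minimum, by 7.2 kcal/mol. With the next continuum, going from the gas phase to a conductor-like polarizable continuum model of acetonitrile at B3LYP-D3(BJ)/ma-def2-SVP (with p functions on hydrogen), both on the geometries optimised in a conductor-like polarizable continuum model of water, in electronic energy, lowers the barrier, counted from the reactant at its lowest located minimum, by 7.0 kcal/mol. A third continuum completes the row: going from the gas phase to a conductor-like polarizable continuum model of dichloromethane at B3LYP-D3(BJ)/ma-def2-SVP (with p functions on hydrogen), both on the geometries optimised in a conductor-like polarizable continuum model of water, in electronic energy, lowers the barrier, counted from the reactant at its lowest located minimum, by 6.0 kcal/mol.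

Now to where the step leads. The path ends with a reaction energy in electronic energy between the minima at the two ends of the path at ωB97M-V/def2-TZVP//B3LYP-D3(BJ)/ma-def2-SVP (with p functions on hydrogen) in a conductor-like polarizable continuum model of water that comes to -40.3 kcal/mol. We also note a reaction energy in electronic energy between the minima at the two ends of the path at B3LYP-D3(BJ)/ma-def2-SVP (with p functions on hydrogen) in a conductor-like polarizable continuum model of water that comes to -44.1 kcal/mol. The separate molecules give a reaction energy in electronic energy between the separate, relaxed molecules of the two sides at ωB97M-V/def2-TZVP//B3LYP-D3(BJ)/ma-def2-SVP (with p functions on hydrogen) in a conductor-like polarizable continuum model of water that comes to -38.0 kcal/mol. The blind forecast of -42.0 kcal/mol for the reaction energy in electronic energy between the separate, relaxed molecules of the two sides at ωB97M-V/def2-TZVP//B3LYP-D3(BJ)/ma-def2-SVP (with p functions on hydrogen) in a conductor-like polarizable continuum model of water came out 4.0 kcal/mol too low.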